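I start with the drawing: `CC[N-:3]/[N+:7](C)=[N:8]/C.O=[N+]([O-])[CH:1]=[CH2:5]>>CC[N:3]1[N:7](C)[N:8](C)[C@H:1]([N+](=O)[O-])[CH2:5]1`. N3 bears the ethyl group and a formal negative charge. N7 stands between N3 and N8, with a methyl group and a formal positive charge. N8 bears a methyl group too. On the alkene, C1 bears the nitro group and one hydrogen. C5 is a bare methylene end.

As drawn, from left to right, this step is a 1,3-dipolar cycloaddition of an azimine to an alkene.

I commit to what the drawing demands. N8-C1 forms and N3-C5 forms. N8-N7 drops to a single bond, and C1-C5 drops to a single bond. The product is a saturated ring of five atoms: N3, N7, N8, C1 and C5.

I have no number yet, so I turn to a blind forecast made from the structures. The forecaster reasoned that the nitro group made the alkene strongly electron-poor. It expected anionic N3 to land on the unsubstituted end C5. It expected C1 to carry the developing negative charge. The forecaster expected a low barrier because a nucleophilic dipole and a very electron-poor alkene should combine at small energetic cost. A strongly negative reaction energy was expected as well. The forecaster reasoned that two pi bonds would give way to two carbon-nitrogen sigma bonds. It reasoned that the charge separation of the dipole would be quenched.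

Now I need an energy, and a convention for it. Unless something else is named, barriers are counted from the separated molecules and given in electronic energy, in the gas phase, at ωB97M-V/def2-TZVP//B3LYP-D3(BJ)/def2-SVP. The transition state here has the exo shape, with the reacting atoms in a ring of five. The calculation gives a barrier that comes to 9.5 kcal/mol above the separated molecules, in electronic energy at ωB97M-V/def2-TZVP//B3LYP-D3(BJ)/def2-SVP in the gas phase.

The blind forecast of 7.0 kcal/mol for the barrier in electronic energy above the separated molecules at ωB97M-V/def2-TZVP//B3LYP-D3(BJ)/def2-SVP in the gas phase came out 2.5 kcal/mol too low.

From where do I count? The partners also form a complex on the way in, and that minimum is a second starting point. The same saddle point shows a barrier that comes to 13.9 kcal/mol above the complex of the two partners, in electronic energy at ωB97M-V/def2-TZVP//B3LYP-D3(BJ)/def2-SVP in the gas phase. I want the distance between the two zeros as well. Counted from the complex of the two partners the barrier in electronic energy at B3LYP-D3(BJ)/def2-SVP in the gas phase is 7.6 kcal/mol higher than counted from the separated molecules. One caution: in a basis of this size each partner borrows the other's basis functions once the two are close, which lowers the complex and the transition state by a few kcal/mol against the separated molecules (basis-set superposition).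

Next I keep every geometry fixed and change the method alone. With the saddle point and the minima on both sides kept as optimised at B3LYP-D3(BJ)/def2-SVP, the barrier in electronic energy above the separated molecules in the gas phase comes to 3.6 kcal/mol at B3LYP-D3(BJ)/def2-SVP, 3.6 kcal/mol at B3LYP-D3(BJ)/6-31G(d), 5.7 kcal/mol at M06-2X/6-311+G(d,p), 7.3 kcal/mol at PBE0-D3(BJ)/def2-TZVP and 9.5 kcal/mol at ωB97M-V/def2-TZVP. I take the shifts one at a time. The same functional on another basis set comes first: in electronic energy in the gas phase, the change from B3LYP-D3(BJ)/def2-SVP to B3LYP-D3(BJ)/6-31G(d)//B3LYP-D3(BJ)/def2-SVP moves the barrier, counted from the separated molecules, by 0.0 kcal/mol: the two values count as about the same. Then I try another functional: in electronic energy in the gas phase, the change from B3LYP-D3(BJ)/def2-SVP to M06-2X/6-311+G(d,p)//B3LYP-D3(BJ)/def2-SVP raises the barrier, counted from the separated molecules, by 2.1 kcal/mol. I go on to a third: in electronic energy in the gas phase, the change from B3LYP-D3(BJ)/def2-SVP to PBE0-D3(BJ)/def2-TZVP//B3LYP-D3(BJ)/def2-SVP raises the barrier, counted from the separated molecules, by 3.7 kcal/mol.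

Last I change the surroundings, with two solvents and two continuum models for each. I begin with the first solvent. Going from the gas phase to a conductor-like polarizable continuum model of acetonitrile at B3LYP-D3(BJ)/def2-SVP, in electronic energy, raises the barrier, counted from the separated molecules, by 1.4 kcal/mol. Going from the gas phase to the SMD (solvation model based on density) continuum model of acetonitrile at B3LYP-D3(BJ)/def2-SVP, in electronic energy, moves the barrier, counted from the separated molecules, by 0.8 kcal/mol: the two values count as about the same. I move on to the second solvent. Going from the gas phase to a conductor-like polarizable continuum model of toluene at B3LYP-D3(BJ)/def2-SVP, in electronic energy, moves the barrier, counted from the separated molecules, by 0.9 kcal/mol: the two values count as about the same. Going from the gas phase to the SMD (solvation model based on density) continuum model of toluene at B3LYP-D3(BJ)/def2-SVP, in electronic energy, moves the barrier, counted from the separated molecules, by 0.3 kcal/mol: the two values count as about the same.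

I finish where the step leads, at the ring `CCN1C[C@@H]([N+](=O)[O-])N(C)N1C`. The step shows a reaction energy that comes to -26.6 kcal/mol between the minima at the two ends of the path, in electronic energy at B3LYP-D3(BJ)/def2-SVP in the gas phase. It shows a reaction energy that comes to -32.0 kcal/mol between the minima at the two ends of the path, in electronic energy at ωB97M-V/def2-TZVP//B3LYP-D3(BJ)/def2-SVP in the gas phase. It also shows a reaction energy that comes to -39.9 kcal/mol between the separate, relaxed molecules of the two sides, in electronic energy at ωB97M-V/def2-TZVP//B3LYP-D3(BJ)/def2-SVP in the gas phase.

The blind forecast of -40.0 kcal/mol for the reaction energy in electronic energy between the separate, relaxed molecules of the two sides at ωB97M-V/def2-TZVP//B3LYP-D3(BJ)/def2-SVP in the gas phase came out 0.1 kcal/mol too low, which counts as a hit.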